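`CCC(=O)[C:4](=[CH2:1])[CH2:9][N+:5](C)(C)[O-:7]>>CCC(=O)[C:4]([CH2:1][O:7][N:5](C)C)=[CH2:9]`

`COC(=O)C[C:4](=[CH2:1])[CH2:9][N+:5](C)(C)[O-:7]>>COC(=O)C[C:4]([CH2:1][O:7][N:5](C)C)=[CH2:9]`

Read from left to right, both reactions drawn here are of one class: each is a [2,3]-Meisenheimer rearrangement of an allylic amine oxide.

One thing differs between the two structures: the group on C4. The propanoyl member has a propanoyl group there, its carbonyl carbon bonded straight to C4. The (methoxycarbonyl)methyl member has a methylene there that carries the ester group. The rest of the reacting frame is shared. Each reactant is an amine oxide: N5 bears two methyl groups and a formal positive charge, and O7, bonded to N5, bears a formal negative charge. N5 is joined through the methylene carbon C9 to the alkene carbon C4, whose alkene partner is the terminal methylene C1. In both reactions C1-O7 forms and C9-N5 breaks. C1-C4 drops to a single bond and C4-C9 rises to a double bond. The changed group sits on C4, the middle carbon of the three-carbon unit C1, C4, C9. That carbon is next to both C1 and C9 and belongs to neither C1-O7 nor C9-N5. In each product O7 bridges C1 and N5, N5 is neutral and still carries its two methyl groups, and C9 is the terminal methylene of the alkene.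

For either member a barrier is the height above the reactant at its lowest located minimum; all barriers here come from one level, B3LYP-D3(BJ)/def2-SVP, in the gas phase; one set of geometries, from B3LYP-D3(BJ)/def2-SVP, serves both kinds of energy, and the harmonic frequencies come from there too; gaps of 1.0 kcal/mol or less are left uncalled; 298.15 K and 1 atm, ideal gas, are the conditions of the free energies.

In electronic energy the calculation gives 10.0 kcal/mol for the propanoyl member and 13.1 kcal/mol for the (methoxycarbonyl)methyl member: the propanoyl member has the lower barrier, by 3.1 kcal/mol.

In free energy one finds a barrier of 9.6 kcal/mol for the propanoyl member and of 13.3 kcal/mol for the (methoxycarbonyl)methyl member, a gap of 3.7 kcal/mol with the propanoyl member as the lower.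

The barriers move by -0.4 kcal/mol for the propanoyl member and by +0.2 kcal/mol for the (methoxycarbonyl)methyl member between electronic energy and free energy; the gap between the two, counted as the (methoxycarbonyl)methyl member's barrier less the propanoyl member's, changes from +3.1 kcal/mol to +3.7 kcal/mol, by 0.6 kcal/mol.

Among 196 counted pairs that 103 reactions of the class form, 1.2 kcal/mol is the median size of a barrier's move and 0.6 kcal/mol that of a gap's; eight of ten gaps move by 1.0 kcal/mol or less; the order that is called in electronic energy, in 110 pairs, stands in free energy in 94, is turned round in none and is too close to call in 16; this pair is among those counted.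

For a further pair of this class, the gap in electronic energy stands for the gap in free energy, give or take 1.0 kcal/mol in eight cases of ten; against a gap's 0.6 kcal/mol, a barrier's own median move is 1.2 kcal/mol: twice as much or more; what is counted is what the change of the kind of energy does to a pair's gap, not the error of the harmonic treatment.

For this pair the gap's move is 0.6 kcal/mol: within the 1.0 kcal/mol that covers eight cases of ten; the order of the two holds, with the propanoyl member the lower in electronic energy as in free energy.

How often such an estimate holds was counted on some computed cases of the class; for further cases it may hold less often.

Outside that comparison, on the same geometries, the more reliable ωB97M-V/def2-TZVP gives electronic barriers of 17.3 kcal/mol for the propanoyl member and 24.8 kcal/mol for the (methoxycarbonyl)methyl member.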